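`COC(=O)c1ccc([C@@:3]2(C)[CH:1]=[CH:6][O:7]2)cc1`

How high is the climb to open this ring at its O7-C3 bond? Let us put the step on the board: `COC(=O)c1ccc([C@@:3]2(C)[CH:1]=[CH:6][O:7]2)cc1>>COC(=O)c1ccc(/[C:3](C)=[CH:1]\[CH:6]=[O:7])cc1`. The ring in the reactant has four members. Reading the labels, C3 carries a methyl group and a benzene ring, and that benzene ring bears a methyl ester group para to C3. The step drawn here, read from left to right, is a four-electron ring opening of a 2H-oxete.

What has to change? We draw one bond breaking, O7-C3, and none forming. The rest is a reshuffling along the ring: O7-C6 rises to a double bond, C1-C3 rises to a double bond, and C6-C1 drops to a single bond. So we have open questions. How far has the breaking bond stretched at the saddle point? Has the reshuffling kept pace with it? Does either end of the breaking bond take up charge?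

Before we answer, a word on terms: by bond order is meant the Wiberg bond order in the IAO basis, by charge the IAO charge, at B3LYP-D3(BJ)/def2-SVP.

We begin with the breaking bond. The calculation starts us with O7-C3 measuring 1.49 Å at the reactant end of the path and brings us to O7-C3 measuring 2.07 Å at the transition state. The bond carries an O7-C3 bond order of 0.41, and O7-C3 has covered 59% of the way to its product bond order. Along the ring, the other bonds carry an O7-C6 bond order of 1.37, a C1-C3 bond order of 1.15 and a C6-C1 bond order of 1.54.

Now the two ends of the breaking bond. On the oxygen side we find a charge of -0.38 e on O7 at the reactant end of the path and a charge of -0.46 e on O7 at the transition state. On the carbon side we find a charge of 0.25 e on C3 at the reactant end of the path and a charge of 0.25 e on C3 at the transition state.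

Where does this structure lie between reactant and product? The saddle point is central, and the path has a single stage.

We can now turn to the energies: energies are given in free energy (harmonic, 1 atm) at ωB97M-V/def2-TZVP//B3LYP-D3(BJ)/def2-SVP in the gas phase, unless something else is named, and a barrier is counted from the minimum at the reactant end of the path. For our opening question, the calculation gives a barrier of 24.7 kcal/mol in free energy (harmonic, 1 atm) above the minimum at the reactant end of the path at ωB97M-V/def2-TZVP//B3LYP-D3(BJ)/def2-SVP in the gas phase. And where does the open chain end up? The step closes with a reaction energy of -22.2 kcal/mol in free energy (harmonic, 1 atm) between the minima at the two ends of the path at ωB97M-V/def2-TZVP//B3LYP-D3(BJ)/def2-SVP in the gas phase.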